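At the saddle point of this step, has the new bond at sulfur come as far as the old carbon-oxygen bond has gone? Here is the step as drawn: `C[S@:7](=O)[O:4][CH2:5][C:9]#[C:3]c1cccc(C#N)c1>>C[S@:7](=O)(=[O:4])[C:3](c1cccc(C#N)c1)=[C:9]=[CH2:5]`. The step drawn here, read from left to right, is a [2,3] rearrangement of a propargyl sulfinate to an allenyl sulfone.

Read the left side with me. S7 carries a methyl group, a doubly bound oxygen and O4. O4 is bonded to the methylene carbon C5, C5 is joined to C9, and C9 is triple-bonded to C3, which bears the aryl ring with its cyano group. Now the right side: C3-S7 forms and C5-O4 breaks. You also see C9-C5 rise to a double bond, as does O4-S7, while C3-C9 goes from triple to double.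

At the transition state, the reacting atoms S7, O4, C5, C9 and C3 form a ring of five atoms. How long are the two key bonds there? The optimised structure has 1.95 Å for C3-S7 and 1.59 Å for C5-O4 at the transition state. For your yardsticks, take C5-O4 at 1.43 Å at the reactant end of the path and C3-S7 at 1.83 Å at the product end of the path.

How far has each bond come? The charges are IAO charges and the bond orders are of Wiberg's kind, in the IAO basis, at B3LYP-D3(BJ)/def2-SVP. C3-S7 has made 84% of its change in bond order at the transition state, and C5-O4 has made 25% of its change in bond order. There is your answer: at the transition state, C5-O4 is less advanced than C3-S7. And where does that place the saddle point on the path? On average the two forming and breaking bonds stand at 54% of their change in bond order at the transition state, and the saddle point is central.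

What happens to the charge at the two ends of the new bond? Sulfur carries a charge of 1.23 e on S7 at the reactant end of the path, and then a charge of 1.66 e on S7 at the transition state. Its partner has a charge of -0.05 e on C3 at the reactant end of the path, and then a charge of -0.20 e on C3 at the transition state.

How high is the climb? Barriers are counted from the minimum at the reactant end of the path; unless something else is named they are given in electronic energy with zero-point energy, in the gas phase, at ωB97M-V/def2-TZVP//B3LYP-D3(BJ)/def2-SVP. The calculation gives a 27.2 kcal/mol barrier at ωB97M-V/def2-TZVP//B3LYP-D3(BJ)/def2-SVP in the gas phase, in electronic energy with zero-point energy, above the minimum at the reactant end of the path. And where does the step end? Beyond the saddle point comes a -11.4 kcal/mol reaction energy at ωB97M-V/def2-TZVP//B3LYP-D3(BJ)/def2-SVP in the gas phase, in electronic energy with zero-point energy, between the minima at the two ends of the path.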